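What can be read off the drawing before any calculation? The reactant `C[C:2]1=[CH:1][C:4](=O)[C@:6]1(C)C1OCCO1` holds a four-membered ring of C1, C2, C6 and C4. C4 carries the carbonyl oxygen. C1 carries a single hydrogen and C2 a methyl group. C6 carries two groups of its own, a methyl group and a dioxolanyl group, and it is bonded directly to the carbonyl carbon C4. The reactant drawn for the E-alkene path, `C[C:2]1=[CH:1][C:4](=O)[C@@:6]1(C)C1OCCO1`, has the same connections and the opposite drawn configuration at C6. The two drawings are mirror images, and either enantiomer can take either path, to the E-alkene or to the Z-alkene.

Which bonds have to change? The two paths are `C[C:2]1=[CH:1][C:4](=O)[C@:6]1(C)C1OCCO1>>C/[C:2]([CH:1]=[C:4]=O)=[C:6](\C)C1OCCO1` and `C[C:2]1=[CH:1][C:4](=O)[C@@:6]1(C)C1OCCO1>>C/[C:2]([CH:1]=[C:4]=O)=[C:6](/C)C1OCCO1`. On both, C4-C6 breaks, C4-C1 rises to a double bond, C2-C6 rises to a double bond and C1-C2 drops to a single bond. How far a bond has come is a matter of bond orders, and the bond orders are of Wiberg's kind, in the IAO basis, at B3LYP-D3(BJ)/def2-SVP. So the list of bonds gives no fork. The fork lies in the name of the alkene: the C2-C6 double bond is Z in `C/C(C=C=O)=C(\C)C1OCCO1` and E in `C/C(C=C=O)=C(/C)C1OCCO1`.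

What could set two such paths apart, if the same bonds change on both? The forecaster pictured the two paths as two senses of rotation of the groups on C6. The dioxolanyl group would swing outward on the E-alkene path and inward on the Z-alkene path. The forecaster judged that the inward position would be tight near C1. It reasoned that a methyl group could tolerate that position and a dioxolanyl group would not. It argued that the ring oxygens would be pushed against the region around C1. The forecaster expected that the E-alkene path would have the lower barrier.

Before any energy is compared, the convention has to be plain: unless something else is named, an energy here is an electronic energy at ωB97M-V/def2-TZVP on geometries from B3LYP-D3(BJ)/def2-SVP in the gas phase, and a barrier is counted from the reactant at its lowest located minimum. Now the two barriers. The blind forecast that the E-alkene path would have the lower barrier does not hold: the barrier in electronic energy above the reactant at its lowest located minimum at ωB97M-V/def2-TZVP//B3LYP-D3(BJ)/def2-SVP in the gas phase on the E-alkene path, 32.3 kcal/mol, and that on the Z-alkene path, 32.5 kcal/mol, are about the same.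

What exactly separates them? The barrier in electronic energy above the reactant at its lowest located minimum at ωB97M-V/def2-TZVP//B3LYP-D3(BJ)/def2-SVP in the gas phase of the Z-alkene path and that of the E-alkene path lie 0.2 kcal/mol apart, which counts as about the same. Can a gap of that size name a winner? The E-alkene path and the Z-alkene path lie too close to name a winner.

A sceptic then wants to see the saddle points themselves, and the distance to check is the one across the bond that breaks. C4-C6 at the E-alkene transition state, 2.16 Å, and that bond at the Z-alkene transition state, 2.18 Å, are about the same. Where on the way from reactant to product do these saddle points stand? The transition state is late in both paths.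

What remains to be known is how the two products compare with their reactants. For the Z-alkene the calculation finds a reaction energy on the Z-alkene path of 6.0 kcal/mol in electronic energy between the separate, relaxed molecules of the two sides at ωB97M-V/def2-TZVP//B3LYP-D3(BJ)/def2-SVP in the gas phase. For the E-alkene the same measure comes to a reaction energy on the E-alkene path of 7.0 kcal/mol in electronic energy between the separate, relaxed molecules of the two sides at ωB97M-V/def2-TZVP//B3LYP-D3(BJ)/def2-SVP in the gas phase.

One check is left: what do the barriers look like with the method that produced the geometries? The barrier in electronic energy above the reactant at its lowest located minimum at B3LYP-D3(BJ)/def2-SVP in the gas phase on the E-alkene path, 29.5 kcal/mol, and that on the Z-alkene path, 29.5 kcal/mol, are about the same.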